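The forecaster had the two drawn structures, the list of bonds that change, the level and the medium, and no number from the calculation. The reactant `C=[C:3]1[C:6](N)=[C:9](C)C[CH2:4]1` is a five-membered ring. C3 carries a methylene group outside the ring, C6 carries the amino group, and C9 carries the methyl group. The methylene carbon C4 belongs to the ring and is bonded to C3. In the product `C=[C:3]=[C:6](N)[C:9]1(C)C[CH2:4]1` the bond C4-C3 breaks and the bond C4-C9 forms, so C9 and C4 now belong to a three-membered ring. C6-C3 rises to a double bond, C6-C9 drops to a single bond, and C3 stands between two double bonds. The four reacting atoms C3, C6, C9 and C4 make up a four-membered ring at the saddle point.

The forecaster reasoned that a five-membered ring with two conjugated double bonds is given up for a three-membered ring and two cumulated double bonds. It reasoned that this exchange should cost energy, so the product was expected to lie above the reactant. A transition state close to the product in character was therefore expected. The forecaster pictured the orbital left on C3 as poorly placed to overlap with the double bond between C6 and C9. It thought that the amino and methyl groups would help, but it held that they could remove only a part of the cost of breaking a carbon-carbon single bond. The barrier was therefore expected to be the energy of that weakened bond with an allowance taken off for the amino group. The forecaster pictured C4 as a bridge between C3 and C9 at the saddle point, and it expected the breaking bond to be the longer of the two.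

The geometry comes before the energies. The calculation gives lengths of 2.09 Å for C4-C9 and 2.43 Å for C4-C3 at the transition state. For the bonding, by bond order is meant the Wiberg bond order in the IAO basis, by charge the IAO charge, at B3LYP-D3(BJ)/def2-SVP on the data set's geometries. The calculation gives C4-C9 with a bond order of 0.50 at the transition state and C4-C3 with a bond order of 0.33. On how much of its change each has made: C4-C9 has made 53% of its change in bond order, and C4-C3 has made 68% of its change in bond order. For the pair, on average the two forming and breaking bonds stand at 60% of their change in bond order. The two bonds of the carbon chain appear as C6-C3 with a bond order of 1.50 and C6-C9 with a bond order of 1.24.

For the energies, what follows is electronic energy at B3LYP-D3/TZVP in the gas phase wherever nothing else is named, with each barrier counted from the reactant as the data set optimised it on its own. The energies are the RGD1 data set's own, at B3LYP-D3/TZVP; the set assigned the saddle point to this reaction with a trained classifier and reports no path followed from it at a DFT level; bond orders and charges are ours, at B3LYP-D3(BJ)/def2-SVP on the data set's geometries. The calculation gives a barrier of 89.9 kcal/mol in electronic energy at B3LYP-D3/TZVP in the gas phase (above the reactant as the data set optimised it on its own). Between the two sides it gives a reaction energy of 42.8 kcal/mol in electronic energy at B3LYP-D3/TZVP in the gas phase (between the molecules of the two sides, each as the data set optimised it on its own). For the back reaction it gives a 47.1 kcal/mol reverse barrier in electronic energy at B3LYP-D3/TZVP in the gas phase (above the product as the data set optimised it on its own).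

The verdicts are taken guess by guess. On the height of the barrier, the blind forecast of 57.0 kcal/mol for the barrier in electronic energy at B3LYP-D3/TZVP in the gas phase (above the reactant as the data set optimised it on its own) came out 32.9 kcal/mol too low. On the character of the saddle point, the blind forecast that the transition state would be late holds: this is a late transition state. On the forming bond, the blind forecast of 2.05 Å for C4-C9 at the transition state came out 0.04 Å too short, which counts as a hit. On the breaking bond, the forecast of 2.20 Å for C4-C3 came out 0.23 Å too short.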